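As drawn in `C/[N:8]=[C:6](\O)[C:3](=O)[NH:1]O>>C[N:8]1[C:3](=O)[C:6]1(O)[NH:1]O`, a methyl group sits on N8, a hydroxyl group on C6, a carbonyl oxygen on C3, and a hydroxyl group and a hydrogen on N1. A class means here the same pattern of bonds that form, break or change their order, between the same elements; its members are steps of two public data sets, computed anew.

What is the reactant? It is an open chain with the backbone N8, C6, C3, N1 and no ring anywhere. N8 is joined to C6 by a double bond, and C6 is bonded in turn to C3. C3 is the carbonyl carbon of an amide whose nitrogen is N1, and that nitrogen also bears oxygen, in its hydroxyl group. Neither C3 nor C6 bears a hydrogen. No atom on either side carries a formal charge.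

Which bonds change on the way to the product? Two bonds form and one breaks: N1-C6 is a new bond, C3-N8 is a new bond, and N1-C3 is lost. C6-N8 drops to a single bond. The bond that joins the two carbons stands in both structures.

Do hydrogens change place? No hydrogen shifts between atoms: N1 and the hydroxyl groups hold theirs on both sides, and the step is an isomerisation of one molecule, with no partner and nothing split off.

What shape do the reacting atoms take on the path? At the saddle point they form a ring of four atoms.

And what is new in the product? It holds a three-membered ring of N8, C3 and C6, an aziridinone, with its carbonyl at C3 and the methyl group on N8. C6 now bears the hydroxyl group and N1, so that carbon has four single bonds.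

Both barriers are electronic energies in the gas phase, counted from the minimum at the reactant end of the path, on geometries from B3LYP-D3(BJ)/def2-SVP. The barrier of this step: 87.9 kcal/mol at B3LYP/def2-SVP; 88.0 kcal/mol at B3LYP-D3(BJ)/def2-SVP; the move, +0.1 kcal/mol. The class's own record, 101 steps computed alike: a median move of -0.6 kcal/mol, eight of ten from -1.7 kcal/mol to +0.2 kcal/mol: this step lies inside that span. For a next step of this class computed alike: add the class's median to the barrier at B3LYP/def2-SVP and allow for 1.1 kcal/mol: in eight of ten or more of these steps the sum lay that near the barrier at B3LYP-D3(BJ)/def2-SVP. For this step the sum is 87.3 kcal/mol and the barrier at B3LYP-D3(BJ)/def2-SVP 88.0 kcal/mol: 0.7 kcal/mol apart, within the allowance; taken as it is, the barrier at B3LYP/def2-SVP misses that at B3LYP-D3(BJ)/def2-SVP by 0.1 kcal/mol; this step is itself among the 101 steps counted.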